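On the reacting atoms of `O=[S@:4]1[O:6][CH2:2][CH:1]=[CH:5][C@@H:8]1c1ccncc1>>O=[S:4]=[O:6].c1cc(/[CH:8]=[CH:5]\[CH:1]=[CH2:2])ccn1`, C8 bears a hydrogen and a pyridine ring, joined through the ring carbon opposite its nitrogen, and S4 bears a doubly bonded oxygen that carries no label.

As drawn, from left to right, this step is a retro-hetero-Diels-Alder loss of sulfur dioxide from a sultine to a diene.

The sultine is a six-membered ring that runs S4, O6, C2, C1, C5, C8 and back to S4. Within it, O6 stands between S4 and the methylene carbon C2, C1 and C5 share the one carbon-carbon double bond, and C8 links C5 to S4. S4 and C8 are each drawn as stereocentres. The product side holds two separate molecules. One is sulfur dioxide, built from S4, O6 and the unlabelled oxygen. The other is the diene, an open chain of C8, C5, C1 and C2 with the pyridine ring on C8 and a terminal methylene at C2; across C8-C5, the pyridine ring and C1 are drawn cis. C8-S4 breaks and C2-O6 breaks, and neither atom pair is bonded on the product side. C8-C5 rises to a double bond, C1-C2 rises to a double bond, and O6-S4 rises to a double bond, while C5-C1 drops to a single bond. Neither stereocentre remains in the products.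

Electronic energies in the gas phase are used throughout; a reaction energy is the difference between the separate, relaxed molecules of the two sides; both levels are run on one set of geometries, from B3LYP-D3(BJ)/def2-SVP. This step's reaction energy is 14.0 kcal/mol at B3LYP-D3(BJ)/def2-SVP and 2.8 kcal/mol at B3LYP-D3(BJ)/def2-TZVP; that is a shift of -11.2 kcal/mol. For this class (326 counted steps), the shift has a median of -10.8 kcal/mol, eight of ten from -11.6 kcal/mol to -10.1 kcal/mol; among those counted, this step lies inside that span. As to a further step of the class, the class's rule gives that step's reaction energy at B3LYP-D3(BJ)/def2-TZVP as the one at B3LYP-D3(BJ)/def2-SVP less 10.8 kcal/mol, allowing 0.8 kcal/mol, as far as that span reaches from the median; the margin tells how well the one level can stand in for the other in this class, not how accurate either is. For this step the rule yields 14.0 kcal/mol less 10.8 kcal/mol, that is 3.2 kcal/mol; the value computed at B3LYP-D3(BJ)/def2-TZVP is 2.8 kcal/mol; the two values lie 0.4 kcal/mol apart, inside the margin.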